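`C[S@@:9](=[O:4])[CH2:7][CH2:3]C(=O)C(F)(F)F`

Look at the groups as drawn: on sulfur S9 sit a methyl group and the oxygen O4, and two carbons along the chain, on C3, sits a carbonyl group that bears a trifluoromethyl group: `C[S@@:9](=[O:4])[CH2:7][CH2:3]C(=O)C(F)(F)F>>C[S:9][OH:4].O=C(C(F)(F)F)[CH:3]=[CH2:7]`.

As drawn, from left to right, this step is a sulfoxide syn elimination.

What is this reactant, atom by atom? S9 carries three groups: the methyl group, O4 with a drawn double bond, and the methylene carbon C7, and the drawing gives S9 a defined configuration. C7 links S9 to C3. C3 is a methylene carbon too, bonded to C7 and to the carbonyl carbon, and one of its two hydrogens is named H3. The carbonyl carbon stands next to C3 and carries its oxygen and the trifluoromethyl group.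

Now trace a path through the named atoms, starting at O4: S9, then C7, then C3, then H3. Which atoms meet? The two ends of that path, O4 and H3, are unbonded in the reactant, and the H3-O4 bond forms. Which bonds are lost? The H3-C3 bond breaks, and the C7-S9 bond breaks, so the chain is cut between sulfur and carbon. And the C3-C7 bond? It rises to a double bond.

What do you have in the end? One reactant gives two molecules. In the sulfur product, `C[S:9][OH:4]`, O4 now bears the former H3, and the drawing shows a single bond between S9 and O4. In the carbon product, `[CH2:7]=[CH:3]C(=O)C(F)(F)F`, C7 is a methylene end with a new double bond to C3, and C3 bears one hydrogen beside the carbonyl group.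

Counted from the reactant at its lowest located minimum; in this class one molecule passes through the saddle point; all at B3LYP-D3(BJ)/def2-SVP in the gas phase, the geometries and harmonic frequencies too.

Zero-point energy is what a molecule's vibrations keep at absolute zero; a barrier takes in its change from starting point to saddle point.

In electronic energy 13.3 kcal/mol, with zero-point energy 9.8 kcal/mol: this reaction's correction comes to -3.5 kcal/mol.

66 reactions counted for the class: a median correction of -4.0 kcal/mol, four in five between -4.3 kcal/mol and -3.6 kcal/mol.

Taking 4.0 kcal/mol off the electronic barrier of each of these reactions gave the one with zero-point energy to within 0.4 kcal/mol in at least four cases in five: the margin to keep.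

13.3 kcal/mol less 4.0 kcal/mol leaves 9.3 kcal/mol; computed: 9.8 kcal/mol; the gap, 0.5 kcal/mol, lies outside the margin.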